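`Clc1ccc(/[CH:9]=[S+:1]/[O-:6])cc1.N#CC[C:4]#[CH:3]>>N#CC[C:4]1=[CH:3][C@H:9](c2ccc(Cl)cc2)[S:1][O:6]1`

`Clc1ccc(/[CH:9]=[S+:1]/[O-:6])cc1.C[C:4]#[CH:3]>>C[C:4]1=[CH:3][C@H:9](c2ccc(Cl)cc2)[S:1][O:6]1`

Each of the two reactions drawn here, read from left to right, is a 1,3-dipolar cycloaddition of a sulfine (a thiocarbonyl oxide) to an alkyne.

The two structures differ in the group on C4 of the alkyne: a cyanomethyl group, a methylene carbon bearing a cyano group, in the cyanomethyl member, and a methyl group in the methyl member. This group stands directly on C4, an atom that gains a bond. The alkyne of each member is terminal: a triple bond joins C3 and C4, and C3 carries a hydrogen. The other molecule is the same sulfine in both members. Its C9 carries a hydrogen and a para-chlorophenyl ring and is double-bonded to S1; S1 bears a formal positive charge and is bonded to O6, which bears a formal negative charge. In both members two bonds form, C9-C3 and O6-C4, and no bond breaks outright. In the same step C9-S1 drops to a single bond and C3-C4 drops to a double bond. Each product is a neutral five-membered ring, running through C4, C3, C9, S1 and O6 and closing at the O6-C4 bond. Sulfur and oxygen are neighbours in this ring, and C9 carries the hydrogen and the para-chlorophenyl ring as a drawn stereocentre. C4 keeps the group of its member and is double-bonded to C3.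

Which barrier is the lower is said only for gaps over 1.0 kcal/mol; for either member a barrier is the height above the separated molecules; both levels are asked on one set of geometries, optimised at B3LYP-D3(BJ)/def2-SVP; the numbers compared are electronic energies in the gas phase. At B3LYP-D3(BJ)/def2-SVP the calculation gives 7.1 kcal/mol for the cyanomethyl member and 9.6 kcal/mol for the methyl member: the cyanomethyl member has the lower one, by 2.5 kcal/mol. The cyanomethyl member comes to a barrier of 16.3 kcal/mol at ωB97M-V/def2-TZVP, the methyl member to one of 18.3 kcal/mol: the two lie 2.0 kcal/mol apart, and the cyanomethyl member has the lower barrier. Between B3LYP-D3(BJ)/def2-SVP and ωB97M-V/def2-TZVP the two barriers move by +9.2 kcal/mol (the cyanomethyl member) and +8.7 kcal/mol (the methyl member); the gap between the two, counted as the methyl member's barrier less the cyanomethyl member's, changes from +2.5 kcal/mol to +2.0 kcal/mol, by 0.5 kcal/mol. Among 562 counted pairs that 457 reactions of the class form, by size, the median move is 10.3 kcal/mol for a barrier and 0.5 kcal/mol for a gap, and eight gaps of ten move by 1.1 kcal/mol or less; among the 276 pairs with a called gap at B3LYP-D3(BJ)/def2-SVP the order is the same at ωB97M-V/def2-TZVP for 214, the other way round for none and too close to call for 62; this pair is among those counted. Where a further pair of the class comes in, what the gap is at B3LYP-D3(BJ)/def2-SVP serves as the estimate at ωB97M-V/def2-TZVP, and 1.1 kcal/mol is what eight of ten keep within; against a gap's 0.5 kcal/mol, a barrier's own median move is 10.3 kcal/mol: twice as much or more; none of these numbers says how accurate either level is. Worked on this pair: a move of 0.5 kcal/mol, within the 1.1 kcal/mol that eight of ten keep; and the order stands: the lower barrier is the cyanomethyl member's at B3LYP-D3(BJ)/def2-SVP and at ωB97M-V/def2-TZVP.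

How often such an estimate holds was counted on some computed cases of the class; for further cases it may hold less often.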